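The bonds that have to be made and broken carry their atom labels in the reaction as drawn, `C[c:9]1[n:6][n:8][n:2](-c2ccc(-c3ccco3)cc2)[n:3]1>>C[C:9]#[N+:3][N-:2]c1ccc(-c2ccco2)cc1.[N:6]#[N:8]`. The step drawn here, read from left to right, is a loss of dinitrogen from a 2,5-disubstituted tetrazole to a nitrile imine. The reactant is a five-membered ring of four nitrogen atoms and one carbon atom, in which C9 is bonded to N6 and N3, N8 to N6 and N2, and N2 to N3. As drawn, no atom of the reactant carries a formal charge. C9 bears a methyl group. N2 bears a benzene ring, and the para position of that ring carries a furan ring, joined through the furan carbon next to the oxygen atom. N3, N6 and N8 bear no substituent. All five ring atoms are reacting atoms, and none of the bonds of the methyl group, the benzene ring or the furan ring changes. Two ring bonds break: C9-N6 breaks on one side of the pair N6 and N8, and N2-N8 breaks on the other. These two cuts divide the ring atoms into two sets, N6 with N8, and C9 with N3 and N2. No bond forms between atoms that are apart in the reactant; the other two changes lie in bonds already present, C9-N3 and N8-N6. The product side holds two molecules. N6 and N8 make up dinitrogen, with a triple bond between them and nothing else attached. The other molecule is an open chain: C9 bears the methyl group and a triple bond to N3, N3 bears a formal positive charge and a single bond to N2, and N2 bears a formal negative charge and the substituted benzene ring. In this class one molecule passes through the saddle point; level, geometries and harmonic frequencies: B3LYP-D3(BJ)/def2-SVP; an ideal gas, 298.15 K, 1 atm; barriers count from the minimum at the reactant end of the path. From electronic to Gibbs free energy a barrier adds three changes: zero-point energy, thermal enthalpy, and entropy times minus the temperature. In electronic energy 39.0 kcal/mol, in free energy 34.9 kcal/mol: this reaction's correction comes to -4.1 kcal/mol. One molecule keeps its translation and nearly all its rotation: the entropy term alone comes to -1.1 kcal/mol. 56 reactions counted for the class: a median correction of -4.3 kcal/mol, four in five between -4.9 kcal/mol and -3.9 kcal/mol; here it lies inside that range. What to try on a further reaction of the class: take off 4.3 kcal/mol, allow a margin of 0.6 kcal/mol; at least four cases in five stayed inside that. 39.0 kcal/mol less 4.3 kcal/mol leaves 34.7 kcal/mol; computed: 34.9 kcal/mol; the gap, 0.2 kcal/mol, lies inside the margin.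

How often such an estimate holds was counted on some computed cases of the class; for further cases it may hold less often.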